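In `Br[c:3]1[cH:1][cH:6]o[cH:8]1.C/[CH:5]=[CH:4]/C#N>>C[C@@H:5]1[C@@H:8]2O[C@@H:6]([CH:1]=[C:3]2Br)[C@H:4]1C#N`, two bonds have to be made, C6-C4 and C8-C5, and the double bonds C6-C1, C3-C8 and C4-C5 have to be reduced to single bonds. The step drawn here, read from left to right, is a Diels-Alder reaction. One partner, `Br[c:3]1[cH:1][cH:6]o[cH:8]1`, is a furan: a five-membered ring of four carbons and one oxygen. The oxygen joins C6 and C8, and each of these carbons carries one hydrogen. C1, which also carries one hydrogen, is bonded to C6. C3, which bears the bromine, is bonded to C8. As drawn, the double bonds C6-C1 and C3-C8 are linked through the single bond C1-C3, so the four carbons make up the diene, with C6 and C8 as its ends. The other partner, `C/[CH:5]=[CH:4]/C#N`, is an open-chain alkene with the double bond C4-C5. C4 bears one hydrogen and the cyano group, C5 bears one hydrogen and a methyl group, and the two groups stand trans across C4-C5. The labels pair the ends: C6 meets the cyano-bearing C4, and C8, the neighbour of the bromine-bearing C3, meets the methyl-bearing C5. C1-C3 rises to a double bond. At the saddle point the reacting atoms form a ring of six atoms, and the transition state is endo. The product, `C[C@H:5]1[C@H:4](C#N)[C@@H:6]2[CH:1]=[C:3](Br)[C@H:8]1O2`, holds a new six-membered carbocycle, bridged between C6 and C8 by the oxygen, and the bromine now stands on the alkene carbon C3. The geometries come from B3LYP-D3(BJ)/def2-SVP; the barriers, electronic energies in the gas phase, count from the separated molecules. -9.5 kcal/mol: by so much this step's barrier moves from B3LYP/def2-SVP, 26.0 kcal/mol, to B3LYP-D3(BJ)/def2-SVP, 16.5 kcal/mol. That move has a median of -10.5 kcal/mol in its class (3,831 steps computed alike) and runs from -12.3 kcal/mol to -9.0 kcal/mol in eight of ten: this step lies inside that span. Add the class's median to a barrier at B3LYP/def2-SVP: in eight of ten or more of these steps the sum lay within 1.8 kcal/mol of the barrier at B3LYP-D3(BJ)/def2-SVP; on a next step of the class allow for as much. For this step the sum is 15.5 kcal/mol and the barrier at B3LYP-D3(BJ)/def2-SVP 16.5 kcal/mol: 1.0 kcal/mol apart, within the allowance.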